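Note to self on one step. The forecaster could see the structures and which bonds change, and it saw no number of the calculation.

The reaction as drawn: `C(=O)(OCC)c1ccc(cc1)Nc1c(c([c:6]1[O-:7])=O)=O.c1(ccc(cc1)F)[CH2:4][Br:5]>>c1c(ccc(c1)Nc1[c:6](c(c1=O)=O)[O:7][CH2:4]c1ccc(F)cc1)C(=O)OCC.[Br-:5]`.

The change drawn is an SN2 attack on an alkyl halide by a squaramate anion.

Reading the drawing: the substrate has a four-membered ring with two carbonyl groups. An amino nitrogen joins that ring to a benzene ring with an ethyl ester group para to the nitrogen. O7 sits on C6 of the four-membered ring and bears the formal negative charge. In the fluorobenzyl bromide, C4 stands between the benzene ring and Br5, and the fluorine is para to C4. O7-C4 forms and C4-Br5 breaks, so bromide leaves as the anion.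

The forecaster judged O7 a poor nucleophile for an anion. It reasoned that the charge was spread over the oxygens of the ring. It thought the aryl amino group with its para ester drew further density away. The forecaster argued that the partners should be fairly well bound to each other, and it reasoned that this should raise the barrier. Bromide should leave well, and the benzylic ring should help by stabilising a loose transition state. The forecaster concluded that the barrier should stand above that of a localised alkoxide. The forecaster pictured a loose and somewhat late transition state, with a strongly stretched C4-Br5 bond and a long O7-C4 bond.

Now the calculation.

OrbMol v2 (a neural network potential) yielded both energies and geometries.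

The zero is the complex of both partners, with gas-phase electronic energy, save where noted.

How high is the climb? The step has a barrier that comes to 22.8 kcal/mol. The blind forecast of 18.0 kcal/mol for the barrier came out 4.8 kcal/mol too low. The path was followed from a single starting conformer.

Next, the saddle point itself. The charges and the Wiberg bond orders were computed with GFN2-xTB. The transition state has O7-C4 with a bond order of 0.39 at the saddle, C4-Br5 with a bond order of 0.37 and C6-O7 with a bond order of 1.41. Around C4 the geometry shows an angle O7-C4-Br5 of 165° at the transition state. On the flow of charge, the substrate has given up charge at the saddle point, and the fluorobenzyl bromide has taken up charge at the transition state.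

Now the lengths of the two changing bonds. The reactant has a C4-Br5 distance of 1.98 Å at the reactant end, and the saddle point has C4-Br5 of length 2.65 Å at the saddle. The forecast of 2.42 Å for C4-Br5 lay 0.23 Å too short. For the new bond, the product has O7-C4 at 1.46 Å at the product end of the path, and the saddle point has O7-C4 measuring 1.90 Å at the transition state. The forecast of 2.02 Å for O7-C4 came out 0.12 Å too long. The potential was fitted to ωB97M-V in def2-TZVPD.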